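`[Cl:5][C:2][Cl:3].CC(C)(c1ccccc1)[C:6]#[CH:7]>>CC(C)(c1ccccc1)[C:6]1=[CH:7][C:2]1([Cl:5])[Cl:3]`

`[Cl:5][C:2][Cl:3].CC(C)(C(F)(F)F)[C:6]#[CH:7]>>CC(C)(C(F)(F)F)[C:6]1=[CH:7][C:2]1([Cl:5])[Cl:3]`

One class holds both reactions shown: taken from left to right as drawn, either one is an addition of a singlet carbene to an alkyne (a cyclopropene forms).

One group is swapped between the two structures: the phenyl member carries a phenyl group where the trifluoromethyl member carries a trifluoromethyl group. On the left-hand side of each reaction stand two separate molecules: the carbene, whose carbon C2 bears the two chlorines Cl3 and Cl5, and a terminal alkyne, with C7 as the end carbon carrying its hydrogen and C6 as the inner carbon. On the right-hand side stands one molecule with a three-membered ring. Its ring atoms are C2, C6 and C7. The right-hand side has two new bonds that the left-hand side lacks, C2-C7 and C2-C6. The C7-C6 link, a triple bond on the left, is a double bond on the right. No atom is lost, and no pair of atoms bonded on the left comes apart. C2 is now the ring carbon with both chlorines. The changed group sits on none of these atoms and next to none of them. On the left-hand side it is attached to a carbon that also bears two methyl groups, and that carbon is bonded to C6. On the right-hand side that carbon is bonded to C6 as a ring atom, with one carbon between the group and the ring.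

Lower means more negative or less positive, and a lower member is named only where the two differ by more than 1.0 kcal/mol; either member's reaction energy is a difference between the separate, relaxed molecules of the two sides: right-hand side less left-hand side; the structures of reactants and products were optimised once, in the gas phase, and both media use them; what is compared throughout is the electronic reaction energy at B3LYP-D3(BJ)/def2-SVP.

For the reaction energy in the gas phase the calculation returns -74.7 kcal/mol for the phenyl member and -74.4 kcal/mol for the trifluoromethyl member; neither is named as the lower, since 0.3 kcal/mol is too close to call.

The phenyl member's reaction energy in a conductor-like polarizable continuum model of acetonitrile amounts to -74.4 kcal/mol, the trifluoromethyl member's to -73.3 kcal/mol; the two differ by 1.1 kcal/mol, with the phenyl member the lower.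

The difference, the trifluoromethyl member's reaction energy less the phenyl member's, is itself a reaction energy: that of a formal exchange, the trifluoromethyl member's reaction run forwards and the phenyl member's run backwards.

Putting the conductor-like model of acetonitrile in place of the gas phase shifts the phenyl member's reaction energy by +0.3 kcal/mol and the trifluoromethyl member's by +1.1 kcal/mol; that takes the difference from +0.3 kcal/mol to +1.1 kcal/mol: a change of 0.8 kcal/mol.

For this class the count runs over 177 pairs, which draw on 135 reactions: by size, reaction energies shift by 0.4 kcal/mol in the median and differences change by 0.3 kcal/mol; eight in ten differences change by no more than 0.7 kcal/mol; ranking is possible in the gas phase for 79 pairs: in the conductor-like model of acetonitrile the ranking comes out the same in 67, opposite in none, too close to call in 12; this pair is one of the pairs counted for the class.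

If a further pair from the class is to be judged, the difference in the conductor-like model of acetonitrile can be put equal to the one in the gas phase, a rule that is off by 0.7 kcal/mol or less eight times out of ten; of the 79 ranked pairs the ranking survives in 67; one reaction energy alone shifts by 0.4 kcal/mol in the median, more than the 0.3 kcal/mol of a difference but short of double; what is measured is the change of medium, not the error of the continuum model.

In this pair the difference changes by 0.8 kcal/mol, outside the rule's 0.7 kcal/mol; in the gas phase no lower member can be named, while in the conductor-like model of acetonitrile the phenyl member lies lower.

How often such an estimate holds was counted on some computed cases of the class; for further cases it may hold less often.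

The gas-phase reaction energies are better taken from ωB97M-V/def2-TZVP, which on the same geometries gives -68.5 kcal/mol for the phenyl member and -68.4 kcal/mol for the trifluoromethyl member.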